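`CC(C)/[CH:6]=[S+:2]/[O-:3].C[C:4](C1CC1)=[CH2:8]>>CC(C)[C@@H:6]1[S:2][O:3][C@:4](C)(C2CC2)[CH2:8]1`

`CC(C)/[CH:6]=[S+:2]/[O-:3].C[C:4](c1ncco1)=[CH2:8]>>CC(C)[C@H:6]1[S:2][O:3][C@@:4](C)(c2ncco2)[CH2:8]1`

The two reactions drawn here belong to one class: read from left to right, each is a 1,3-dipolar cycloaddition of a sulfine (a thiocarbonyl oxide) to an alkene.

What stays the same in the cyclopropyl member and the oxazol-2-yl member is the sulfine and the bond work done on it. The sulfine has an isopropyl group on C6, a double bond from C6 to S2, and O3 attached to S2; the drawing puts a plus charge on S2 and a minus charge on O3. The alkene in each member has a double bond between C4 and C8, with C8 a bare methylene end and C4 carrying a methyl group and one other group. Two bonds form: C6-C8 and O3-C4. As drawn, no bond breaks outright. C6-S2 drops to a single bond, and C8-C4 drops to a single bond. The one change sits directly on C4, an atom that takes a new bond: the cyclopropyl member has a three-membered carbon ring there, and the oxazol-2-yl member has a five-membered ring holding oxygen and nitrogen, attached through the carbon between those two atoms. Each product is a five-membered ring running C6, S2, O3, C4, C8 and back to C6. The isopropyl group stays on C6, and C4 keeps its methyl group and the changed group, so C4 and C6 are both stereocentres.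

Two barriers that lie 1.0 kcal/mol or less apart count as too close to call; both members' barriers are counted from the separated molecules; the geometries come from B3LYP-D3(BJ)/def2-SVP for both levels; every barrier below is an electronic energy in the gas phase.

The cyclopropyl member's barrier stands at 15.9 kcal/mol and the oxazol-2-yl member's at 12.7 kcal/mol at M06-2X/def2-TZVP; between the two lies a gap of 3.2 kcal/mol, the oxazol-2-yl member being the lower.

At ωB97M-V/def2-TZVP, the cyclopropyl member has a barrier of 16.3 kcal/mol and the oxazol-2-yl member one of 13.1 kcal/mol; the gap is 3.2 kcal/mol, and the lower barrier is the oxazol-2-yl member's.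

With the change of level the cyclopropyl member's barrier moves by +0.4 kcal/mol and the oxazol-2-yl member's by +0.4 kcal/mol: taken as the oxazol-2-yl member's barrier less the cyclopropyl member's, the gap is -3.2 kcal/mol before the change and after, no move to the tenth.

Among 481 counted pairs that 378 reactions of the class form, the same change of level moves a barrier by 0.3 kcal/mol in the median and a pair's gap by 0.2 kcal/mol, sizes without sign; eight of ten gaps move by 0.4 kcal/mol or less; counted over the 337 pairs whose gap is called at M06-2X/def2-TZVP: the same order at ωB97M-V/def2-TZVP in 320, the other order in none, too close to call in 17; the count holds this pair too.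

As for a further pair of this class, the gap at ωB97M-V/def2-TZVP is usually found within 0.4 kcal/mol of the gap at M06-2X/def2-TZVP; a single barrier moves further, though by less than twice as much: 0.3 kcal/mol in the median against 0.2 kcal/mol; how true either level is lies outside these numbers.

Here the gap moves by 0.0 kcal/mol and so lies within the 0.4 kcal/mol that eight of ten keep; the oxazol-2-yl member has the lower barrier at M06-2X/def2-TZVP and at ωB97M-V/def2-TZVP alike: the order holds.

How often such an estimate holds was counted on some computed cases of the class; for further cases it may hold less often.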